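`C=[C:1](C)[NH:7][CH:2](C)[N:3](C)N`

Begin with the ring of four reacting atoms at the saddle point, C1, N7, C2 and N3, in the step `C=[C:1](C)[NH:7][CH:2](C)[N:3](C)N>>[H]/[N:7]=[CH:2]/C.C=[C:1](C)[N:3](C)N`. What can you read off the reactant before any calculation? C1 carries a methyl group and a methylene end and is bonded to N7. N7 carries one hydrogen and is bonded to C2. C2 carries a methyl group and is bonded to N3, and N3 carries a methyl group and an amino group.

Now compare the two sides of the arrow. What has to change? N3-C1 forms. N7-C1 breaks, and C2-N3 breaks. C2-N7 rises to a double bond. So one bond forms and two break: N7 and C2 leave as `[H]/N=C/C`, while C1 and N3 are joined in `C=C(C)N(C)N`.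

The saddle point and the minima on both sides were optimised at B3LYP-D3(BJ)/def2-SVP in the gas phase, and every other level here is a single point on those geometries. Two questions are open for you. How high is the barrier at each level? And how far apart do those numbers lie? Unless something else is named, an energy here is an electronic energy at B3LYP-D3(BJ)/def2-SVP in the gas phase, and a barrier is counted from the minimum at the reactant end of the path.

Start with the level that found the structures, where the calculation has a barrier in electronic energy above the minimum at the reactant end of the path at B3LYP-D3(BJ)/def2-SVP in the gas phase that comes to 73.5 kcal/mol. Take B3LYP/def2-SVP next, with the same basis set and the dispersion term left out. This single point yields a barrier in electronic energy above the minimum at the reactant end of the path at B3LYP/def2-SVP//B3LYP-D3(BJ)/def2-SVP in the gas phase that comes to 75.2 kcal/mol. Two levels remain, each with another functional and another basis set. The first of them brings a barrier in electronic energy above the minimum at the reactant end of the path at M06-2X/def2-TZVP//B3LYP-D3(BJ)/def2-SVP in the gas phase that comes to 71.4 kcal/mol. The last single point supplies a barrier in electronic energy above the minimum at the reactant end of the path at ωB97M-V/def2-TZVP//B3LYP-D3(BJ)/def2-SVP in the gas phase that comes to 70.5 kcal/mol.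

And the step as a whole, from one end of the path to the other? Again you begin with the geometry's own level, which has a reaction energy of 12.3 kcal/mol in electronic energy between the minima at the two ends of the path at B3LYP-D3(BJ)/def2-SVP in the gas phase. Beside it stands a reaction energy of 10.8 kcal/mol in electronic energy between the minima at the two ends of the path at B3LYP/def2-SVP//B3LYP-D3(BJ)/def2-SVP in the gas phase. The third entry is a reaction energy of 12.3 kcal/mol in electronic energy between the minima at the two ends of the path at M06-2X/def2-TZVP//B3LYP-D3(BJ)/def2-SVP in the gas phase. The fourth is a reaction energy of 11.4 kcal/mol in electronic energy between the minima at the two ends of the path at ωB97M-V/def2-TZVP//B3LYP-D3(BJ)/def2-SVP in the gas phase.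

Back to the barriers now. How far does each one lie from the barrier at the geometry's own level? Take the same order as before, beginning with the dispersion term: at B3LYP-D3(BJ)/def2-SVP, in electronic energy, the D3(BJ) dispersion term lowers the barrier, counted from the minimum at the reactant end of the path, by 1.7 kcal/mol. Then comes the first of the two remaining levels: set against B3LYP-D3(BJ)/def2-SVP, M06-2X/def2-TZVP//B3LYP-D3(BJ)/def2-SVP lowers the barrier, counted from the minimum at the reactant end of the path, by 2.0 kcal/mol, both in electronic energy in the gas phase. For the last of them, set against B3LYP-D3(BJ)/def2-SVP, ωB97M-V/def2-TZVP//B3LYP-D3(BJ)/def2-SVP lowers the barrier, counted from the minimum at the reactant end of the path, by 3.0 kcal/mol, both in electronic energy in the gas phase.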